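Let us start with what stands on the board, and take our time over it. We draw the step as `CC[C:2](=[O:8])/[CH:3]=[C:1](/C)[O:9][C:4](=O)c1ncco1>>CC/[C:2]([O:8][C:4](=O)c1ncco1)=[CH:3]/[C:1](C)=[O:9]`. On the left, C2 carries an ethyl group and a doubly bonded O8, C3 carries one hydrogen, and C1 carries a methyl group and O9. O9 is bonded to C4, the carbonyl carbon of an acyl group, and C4 also bears a five-membered ring with one nitrogen and one oxygen in it. On the right, that same acyl group is bonded to O8, while the ethyl group stays on C2 and the methyl group stays on C1.

So O8-C4 forms and O9-C4 breaks. In the chain between the two oxygens, C2-C3 rises to a double bond and C3-C1 drops to a single bond. O8-C2 drops to a single bond as well, and C1-O9 rises to a double bond. As drawn, from left to right, this step is a 1,5-shift of an acyl group between the two oxygens of an enol ester of a 1,3-dicarbonyl compound.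

How high is the saddle point between these two structures? And how far does that number differ from one level to the next? The saddle point and the minima on both sides were optimised at B3LYP-D3(BJ)/def2-SVP, and every other level here is a single point on those geometries.

For the energies, energies are given in electronic energy at B3LYP-D3(BJ)/def2-SVP in the gas phase, unless something else is named, and a barrier is counted from the reactant at its lowest located minimum. We begin the column with a barrier of 14.4 kcal/mol in electronic energy above the reactant at its lowest located minimum at B3LYP-D3(BJ)/def2-SVP in the gas phase. Beneath it we write a barrier of 13.9 kcal/mol in electronic energy above the reactant at its lowest located minimum at B3LYP/6-31G(d)//B3LYP-D3(BJ)/def2-SVP in the gas phase. The next entry is a barrier of 17.3 kcal/mol in electronic energy above the reactant at its lowest located minimum at M06-2X/6-31G(d)//B3LYP-D3(BJ)/def2-SVP in the gas phase. Then we add a barrier of 17.8 kcal/mol in electronic energy above the reactant at its lowest located minimum at M06-2X/def2-TZVP//B3LYP-D3(BJ)/def2-SVP in the gas phase. The column closes with a barrier of 15.3 kcal/mol in electronic energy above the reactant at its lowest located minimum at ωB97M-V/def2-TZVP//B3LYP-D3(BJ)/def2-SVP in the gas phase.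

Now a second column, for the two ends of the path. What energy separates them? We start it with a reaction energy in electronic energy between the separate, relaxed molecules of the two sides at B3LYP-D3(BJ)/def2-SVP in the gas phase that comes to 0.6 kcal/mol. Beneath it stands a reaction energy in electronic energy between the separate, relaxed molecules of the two sides at B3LYP/6-31G(d)//B3LYP-D3(BJ)/def2-SVP in the gas phase that comes to 0.7 kcal/mol. The next entry is a reaction energy in electronic energy between the separate, relaxed molecules of the two sides at M06-2X/6-31G(d)//B3LYP-D3(BJ)/def2-SVP in the gas phase that comes to 0.5 kcal/mol. Then we write a reaction energy in electronic energy between the separate, relaxed molecules of the two sides at M06-2X/def2-TZVP//B3LYP-D3(BJ)/def2-SVP in the gas phase that comes to 0.5 kcal/mol. The column closes with a reaction energy in electronic energy between the separate, relaxed molecules of the two sides at ωB97M-V/def2-TZVP//B3LYP-D3(BJ)/def2-SVP in the gas phase that comes to 0.4 kcal/mol.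

Back to the barriers, then. How far does each single-point level stand from the level of the geometry? We go down the column in the same order. Set against B3LYP-D3(BJ)/def2-SVP, B3LYP/6-31G(d)//B3LYP-D3(BJ)/def2-SVP moves the barrier, counted from the reactant at its lowest located minimum, by 0.5 kcal/mol, which counts as about the same, both in electronic energy in the gas phase. Next, set against B3LYP-D3(BJ)/def2-SVP, M06-2X/6-31G(d)//B3LYP-D3(BJ)/def2-SVP raises the barrier, counted from the reactant at its lowest located minimum, by 2.8 kcal/mol, both in electronic energy in the gas phase. Then, set against B3LYP-D3(BJ)/def2-SVP, M06-2X/def2-TZVP//B3LYP-D3(BJ)/def2-SVP raises the barrier, counted from the reactant at its lowest located minimum, by 3.3 kcal/mol, both in electronic energy in the gas phase. And at the foot of the column, set against B3LYP-D3(BJ)/def2-SVP, ωB97M-V/def2-TZVP//B3LYP-D3(BJ)/def2-SVP moves the barrier, counted from the reactant at its lowest located minimum, by 0.8 kcal/mol, which counts as about the same, both in electronic energy in the gas phase.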